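Student: I keep finding different values quoted for the barrier of this one rearrangement; what does "the barrier" mean here?

Tutor: Begin with the molecule, `CS/[CH:6]=[CH:5]/[O:2][CH2:7][CH:3]=[CH2:4]`. A methylthio group sits on C6, which is doubly bonded to C5. C5 carries the ether oxygen O2, and O2 is joined to the methylene carbon C7 of an allyl group, whose other two carbons are C3 and the terminal C4. In the product, `CS[C@H:6]([CH2:4][CH:3]=[CH2:7])[CH:5]=[O:2]`, C6 still bears the sulfur group and is now joined to C4, while C5 and O2 make up an aldehyde. Read the changes off the two drawings. C6-C4 forms and O2-C7 breaks. C5-O2 rises to a double bond, and so does C7-C3. C6-C5 drops to a single bond, and C3-C4 does too. At the transition state the reacting atoms form a ring of six atoms, in a chair shape.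

There is one saddle point, then. How high does it lie, and counted from where? A convention has to be fixed at this point: energies are given in electronic energy at ωB97M-V/def2-TZVP//B3LYP-D3(BJ)/def2-SVP in the gas phase, unless something else is named, and a barrier is counted from the reactant at its lowest located minimum. Under that convention the calculation finds a barrier of 32.9 kcal/mol in electronic energy above the reactant at its lowest located minimum at ωB97M-V/def2-TZVP//B3LYP-D3(BJ)/def2-SVP in the gas phase.

Is that the only starting point available? The path that leads back from the saddle point ends in a minimum of its own, and from there the same saddle point shows a barrier of 30.4 kcal/mol in electronic energy above the minimum at the reactant end of the path at ωB97M-V/def2-TZVP//B3LYP-D3(BJ)/def2-SVP in the gas phase.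

What happens when the geometries are kept and the energy is evaluated in other ways? Side by side, the barrier in electronic energy above the reactant at its lowest located minimum in the gas phase, always with the saddle point and the minima on both sides as optimised at B3LYP-D3(BJ)/def2-SVP, comes to 26.5 kcal/mol at B3LYP-D3(BJ)/def2-SVP, 33.5 kcal/mol at M06-2X/def2-TZVP, 29.7 kcal/mol at PBE0-D3(BJ)/def2-SVP, 34.4 kcal/mol at ωB97X-D/def2-SVP and 32.9 kcal/mol at ωB97M-V/def2-TZVP. Each of these can also be held against the geometry's own level. For one functional, going from B3LYP-D3(BJ)/def2-SVP to PBE0-D3(BJ)/def2-SVP//B3LYP-D3(BJ)/def2-SVP, in electronic energy in the gas phase, raises the barrier, counted from the reactant at its lowest located minimum, by 3.3 kcal/mol. For another, going from B3LYP-D3(BJ)/def2-SVP to M06-2X/def2-TZVP//B3LYP-D3(BJ)/def2-SVP, in electronic energy in the gas phase, raises the barrier, counted from the reactant at its lowest located minimum, by 7.0 kcal/mol. For the remaining one, going from B3LYP-D3(BJ)/def2-SVP to ωB97X-D/def2-SVP//B3LYP-D3(BJ)/def2-SVP, in electronic energy in the gas phase, raises the barrier, counted from the reactant at its lowest located minimum, by 7.9 kcal/mol.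

What does a surrounding medium do to the count? With toluene, going from the gas phase to a conductor-like polarizable continuum model of toluene at B3LYP-D3(BJ)/def2-SVP, in electronic energy, moves the barrier, counted from the reactant at its lowest located minimum, by 0.8 kcal/mol, which counts as about the same. In the other description of that solvent, going from the gas phase to the SMD (solvation model based on density) continuum model of toluene at B3LYP-D3(BJ)/def2-SVP, in electronic energy, moves the barrier, counted from the reactant at its lowest located minimum, by 0.9 kcal/mol, which counts as about the same. Turning to acetonitrile, going from the gas phase to a conductor-like polarizable continuum model of acetonitrile at B3LYP-D3(BJ)/def2-SVP, in electronic energy, lowers the barrier, counted from the reactant at its lowest located minimum, by 1.5 kcal/mol. Finally, going from the gas phase to the SMD (solvation model based on density) continuum model of acetonitrile at B3LYP-D3(BJ)/def2-SVP, in electronic energy, lowers the barrier, counted from the reactant at its lowest located minimum, by 1.4 kcal/mol.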